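As drawn, the reaction is `C=CC[N+:7](=[CH2:2])[O-:9].CO[C:1]#[CH:4]>>C=CC[N:7]1[CH2:2][CH:4]=[C:1](OC)[O:9]1`. In `C=CC[N+:7](=[CH2:2])[O-:9]` the carbon C2 is a methylene end that carries only hydrogens, N7 bears a formal positive charge and an allyl group, and O9 bears the formal negative charge. In `CO[C:1]#[CH:4]` a methoxy group sits on C1, while C4 carries a single hydrogen. C2-C4 forms and O9-C1 forms, so a ring closes, and the reacting atoms form a ring of five atoms at the transition state. In the product `C=CC[N:7]1[CH2:2][CH:4]=[C:1](OC)[O:9]1` C1 is bonded to two oxygen atoms.

From the structures the forecaster reasoned that the methoxy group would polarise the alkyne, with C4 as the nucleophilic end and C1 as the electrophilic end. It reasoned that C2 would be the electrophilic terminus of the nitrone and O9 the nucleophilic one, so that both pairings should suit the charges. The unsubstituted methylene end was expected to be reactive, and the allyl group was expected to count for little at its distance from the new bonds. A low climb through an early transition state was therefore expected. For the reaction energy the forecaster argued that two new sigma bonds should outweigh the pi bonds consumed, and it thought that an alkyne should release more than an alkene.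

Any energy needs a convention: the level is ωB97M-V/def2-TZVP//B3LYP-D3(BJ)/def2-SVP in the gas phase and the energies are given in electronic energy, unless something else is named; a barrier is counted from the separated molecules. For this saddle point the calculation finds a barrier in electronic energy above the separated molecules at ωB97M-V/def2-TZVP//B3LYP-D3(BJ)/def2-SVP in the gas phase that comes to 10.1 kcal/mol. On the height of the climb, the blind forecast of 11.0 kcal/mol for the barrier in electronic energy above the separated molecules at ωB97M-V/def2-TZVP//B3LYP-D3(BJ)/def2-SVP in the gas phase was 0.9 kcal/mol too high, which counts as a hit. Across the whole step the result is a -61.5 kcal/mol reaction energy in electronic energy between the separate, relaxed molecules of the two sides at ωB97M-V/def2-TZVP//B3LYP-D3(BJ)/def2-SVP in the gas phase. The blind forecast of -40.0 kcal/mol for the reaction energy in electronic energy between the separate, relaxed molecules of the two sides at ωB97M-V/def2-TZVP//B3LYP-D3(BJ)/def2-SVP in the gas phase was 21.5 kcal/mol too high.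

The same saddle point yields other numbers when only the level is exchanged: keeping the structures of the saddle point and of the minima on both sides as B3LYP-D3(BJ)/def2-SVP gave them, the barrier in electronic energy above the separated molecules in the gas phase is 5.0 kcal/mol at B3LYP-D3(BJ)/def2-SVP, 4.3 kcal/mol at B3LYP-D3(BJ)/6-31G(d), 10.7 kcal/mol at ωB97X-D/6-311+G(d,p), 7.9 kcal/mol at ωB97X-D/def2-SVP and 10.1 kcal/mol at ωB97M-V/def2-TZVP. Against the geometry's own level, going from B3LYP-D3(BJ)/def2-SVP to B3LYP-D3(BJ)/6-31G(d)//B3LYP-D3(BJ)/def2-SVP, in electronic energy in the gas phase, moves the barrier, counted from the separated molecules, by 0.7 kcal/mol, which counts as about the same. With another functional, going from B3LYP-D3(BJ)/def2-SVP to ωB97X-D/def2-SVP//B3LYP-D3(BJ)/def2-SVP, in electronic energy in the gas phase, raises the barrier, counted from the separated molecules, by 2.8 kcal/mol, and going from B3LYP-D3(BJ)/def2-SVP to ωB97X-D/6-311+G(d,p)//B3LYP-D3(BJ)/def2-SVP, in electronic energy in the gas phase, raises the barrier, counted from the separated molecules, by 5.6 kcal/mol. The medium comes next. For toluene, going from the gas phase to a conductor-like polarizable continuum model of toluene at B3LYP-D3(BJ)/def2-SVP, in electronic energy, raises the barrier, counted from the separated molecules, by 2.4 kcal/mol, whereas going from the gas phase to the SMD (solvation model based on density) continuum model of toluene at B3LYP-D3(BJ)/def2-SVP, in electronic energy, raises the barrier, counted from the separated molecules, by 1.5 kcal/mol. For acetonitrile, going from the gas phase to a conductor-like polarizable continuum model of acetonitrile at B3LYP-D3(BJ)/def2-SVP, in electronic energy, raises the barrier, counted from the separated molecules, by 4.5 kcal/mol, and going from the gas phase to the SMD (solvation model based on density) continuum model of acetonitrile at B3LYP-D3(BJ)/def2-SVP, in electronic energy, raises the barrier, counted from the separated molecules, by 3.3 kcal/mol.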